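Start with what is drawn, and look at what sits around the reacting atoms. In `C[c:9]1[n:11][cH:5][cH:3][n:4][n:10]1`, C9 carries a methyl group and stands between N10 and N11. C3 carries a hydrogen and has N4 and C5 as neighbours. In `[CH2:6]=[C:2](C)CC`, C2 carries a methyl and an ethyl group, and C6 is a methylene end. The first molecule is a six-membered ring with three nitrogens in it.

Which bonds have to change? Two bonds form, C9-C2 and C3-C6. C2-C6 drops to a single bond. In the product `CC[C@:2]1(C)[CH2:6][C@H:3]2[CH:5]=[N:11][C@:9]1(C)[N:10]=[N:4]2`, N10-N4 and N11-C5 are drawn as double bonds, and N4 and N10 form a bridge that links C3 to C9.

What would you expect from these structures alone? The forecaster reasoned that the three nitrogens would make the ring the electron-poor partner. It expected the alkene to be the electron-rich one, with C6 as its nucleophilic end. Attack at C6 should leave any positive character on C2, where the methyl and ethyl groups would stabilise it. C9 should be the more electrophilic ring carbon, but its methyl group and the fully substituted C2 were expected to hold that contact back. The forecaster concluded that C3-C6 would change before C9-C2 along the path. Both bonds were still expected to form in one stage, with no intermediate. It pictured C3-C6 forming and the ring partly changed while C9-C2 would still be long, and it expected a central transition state. The forecaster thought the barrier should be raised by what the ring must give up, by an alkene carrying only alkyl groups and by the contact between C9 and C2.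

Now you can walk the path. What follows is electronic energy at B3LYP-D3(BJ)/def2-SVP in the gas phase wherever nothing else is named, with each barrier counted from the complex of the two partners. Bond orders are Wiberg bond orders in the IAO basis and charges are IAO charges.

Where do C9, C2, C3 and C6 stand near the start of the stretch? 3% into the stretch of the path in which the bonds change, the electronic energy at B3LYP-D3(BJ)/def2-SVP in the gas phase stands at 11.0 kcal/mol above the complex of the two partners; C9-C2 is 2.75 Å long (bond order 0.05), C3-C6 is 2.54 Å long (0.07).

Where on the path is the top of the climb? The transition state lies at 50% of the stretch of the path in which the bonds change. The blind forecast that the transition state would be central holds: judged by how far the bond changes have come, the transition state is central.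

How high is that top? The calculation finds a barrier of 24.3 kcal/mol in electronic energy above the complex of the two partners at B3LYP-D3(BJ)/def2-SVP in the gas phase. Beside it stands a barrier of 27.0 kcal/mol in electronic energy above the complex of the two partners at ωB97M-V/def2-TZVP//B3LYP-D3(BJ)/def2-SVP in the gas phase. Next, the height named in advance. The blind forecast of 27.0 kcal/mol for the barrier in electronic energy above the complex of the two partners at B3LYP-D3(BJ)/def2-SVP in the gas phase was 2.7 kcal/mol too high.

Now go over the top and down the far side, and look at the same two contacts once more. 74% into the stretch of the path in which the bonds change, the electronic energy at B3LYP-D3(BJ)/def2-SVP in the gas phase stands at 15.5 kcal/mol above the complex of the two partners; C9-C2 is 2.11 Å long (bond order 0.58), C3-C6 is 1.70 Å long (0.82).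

How many stages does the path have? The blind forecast that the path would run in one stage holds: the path runs in one stage.

And the sequence of the two new bonds? The forecast that C3-C6 would change before C9-C2 along the path has the numbers leaning in its favour: they put C3-C6 ahead, though not by enough on every measure for a firm call.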